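`C[Si:3](C)(C)[C:9](C1CCCC1)=[O:7]`

Si3-O7 is the new bond to be made, Si3-C9 the bond to be broken, and the reaction as drawn places them: `C[Si:3](C)(C)[C:9](C1CCCC1)=[O:7]>>C[Si:3](C)(C)[O:7][C:9]C1CCCC1`. As drawn, from left to right, this step is a 1,2-shift of silicon from carbon to oxygen in an acylsilane.

In the reactant `C[Si:3](C)(C)[C:9](=[O:7])C1CCCC1`, C9 is a carbonyl carbon with three neighbours: Si3, O7 through a double bond, and one carbon of a saturated ring. Si3 has four carbon neighbours, namely three methyl groups and C9. O7 has C9 as its sole neighbour. The ring is a cyclopentyl group of five carbons with no heteroatom, and the ring carbon that carries the acyl group also bears one hydrogen. The drawing shows no formal charge.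

Three bonds change. Si3-C9 breaks, Si3-O7 forms, and C9-O7 drops to a single bond. Si3 and O7 share C9 as a neighbour in the reactant, so the atom that silicon reaches stands two bonds away from it as drawn. The step involves one molecule on each side of the arrow, and the two structures are isomers. The three methyl groups remain on Si3, and the bond from C9 to the ring appears nowhere among the bonds that change. No hydrogen changes its atom.

The product `C[Si:3](C)(C)[O:7][C:9]C1CCCC1` has O7 as a bridge between Si3 and C9. C9 now bears two substituents, O7 and the cyclopentyl ring, with no hydrogen on it: it is the carbene carbon of a neutral siloxycarbene.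

Barriers from the reactant at its lowest located minimum, in electronic energy, in the gas phase, on geometries optimised at B3LYP-D3(BJ)/def2-SVP. Between B3LYP-D3(BJ)/def2-SVP and ωB97M-V/def2-TZVP this step's barrier moves by -7.4 kcal/mol: from 37.4 kcal/mol to 30.0 kcal/mol. The 81 steps of its class computed alike show -7.1 kcal/mol in the median for that change, eight of ten between -7.7 kcal/mol and -6.7 kcal/mol: this step lies inside that span. What to allow for on a next step of this class computed alike: 0.6 kcal/mol around the barrier at B3LYP-D3(BJ)/def2-SVP with the class's median added, as in eight of ten or more of these steps. For this step too the sum came within the allowance: 30.3 kcal/mol, 0.3 kcal/mol from its barrier at ωB97M-V/def2-TZVP; taken as it is, the barrier at B3LYP-D3(BJ)/def2-SVP misses that at ωB97M-V/def2-TZVP by 7.4 kcal/mol; this step is itself among the 81 steps counted.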